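`C=[C:4]1[O:3][C:7](=O)[C@:1]1(C)c1ccccn1`

I start with the groups on the ring. C1 carries a methyl group and a pyridine ring, joined through the ring carbon next to nitrogen. C4 carries an exocyclic methylene. C7 carries the carbonyl oxygen. O3 links C4 to C7, and C1 closes the ring by its bonds to C4 and C7. That makes four ring atoms. Now I write the step out: `C=[C:4]1[O:3][C:7](=O)[C@:1]1(C)c1ccccn1>>C=[C:4]=[O:3].C[C:1](c1ccccn1)=[C:7]=O`.

Two bonds break, C1-C4 and C7-O3. C1-C7 rises to a double bond. O3-C4 rises to a double bond. The fragment holding C4 and O3 leaves as `C=C=O`. The fragment holding C1 and C7 keeps the methyl group and the pyridine ring and leaves as `CC(=C=O)c1ccccn1`. The step drawn here, read from left to right, is a [2+2] cycloreversion of a 4-alkylidene beta-lactone to two ketenes.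

The saddle point and the minima on both sides were optimised at B3LYP-D3(BJ)/def2-SVP. Every other level here is a single point on those geometries. I have three open questions. How high is the barrier at the level of the geometry? How far does each other level shift it? What is the reaction energy at each level? One convention comes in here: barriers are counted from the reactant at its lowest located minimum; unless something else is named they are given in electronic energy, in the gas phase, at B3LYP-D3(BJ)/def2-SVP.

I take the shifts before the barriers, one level at a time. I begin with two other functionals on one basis set. Set against B3LYP-D3(BJ)/def2-SVP, M06-2X/def2-TZVP//B3LYP-D3(BJ)/def2-SVP moves the barrier, counted from the reactant at its lowest located minimum, by 0.9 kcal/mol, which counts as about the same, both in electronic energy in the gas phase. Now the second of the two. Set against B3LYP-D3(BJ)/def2-SVP, ωB97M-V/def2-TZVP//B3LYP-D3(BJ)/def2-SVP raises the barrier, counted from the reactant at its lowest located minimum, by 2.0 kcal/mol, both in electronic energy in the gas phase. The remaining three levels share one functional and step through basis sets. Set against B3LYP-D3(BJ)/def2-SVP, ωB97X-D/def2-SVP//B3LYP-D3(BJ)/def2-SVP raises the barrier, counted from the reactant at its lowest located minimum, by 6.5 kcal/mol, both in electronic energy in the gas phase. I go on to the next basis set. Set against B3LYP-D3(BJ)/def2-SVP, ωB97X-D/6-311+G(d,p)//B3LYP-D3(BJ)/def2-SVP raises the barrier, counted from the reactant at its lowest located minimum, by 2.0 kcal/mol, both in electronic energy in the gas phase. One is left. Set against B3LYP-D3(BJ)/def2-SVP, ωB97X-D/def2-TZVP//B3LYP-D3(BJ)/def2-SVP raises the barrier, counted from the reactant at its lowest located minimum, by 2.7 kcal/mol, both in electronic energy in the gas phase.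

Now the barriers themselves, in the same order. Reaching the saddle point takes a 48.2 kcal/mol barrier in electronic energy above the reactant at its lowest located minimum at B3LYP-D3(BJ)/def2-SVP in the gas phase. Next I write down a 49.1 kcal/mol barrier in electronic energy above the reactant at its lowest located minimum at M06-2X/def2-TZVP//B3LYP-D3(BJ)/def2-SVP in the gas phase. Then I have a 50.2 kcal/mol barrier in electronic energy above the reactant at its lowest located minimum at ωB97M-V/def2-TZVP//B3LYP-D3(BJ)/def2-SVP in the gas phase. The step through the basis sets opens with a 54.7 kcal/mol barrier in electronic energy above the reactant at its lowest located minimum at ωB97X-D/def2-SVP//B3LYP-D3(BJ)/def2-SVP in the gas phase. It goes on with a 50.2 kcal/mol barrier in electronic energy above the reactant at its lowest located minimum at ωB97X-D/6-311+G(d,p)//B3LYP-D3(BJ)/def2-SVP in the gas phase. It closes with a 50.9 kcal/mol barrier in electronic energy above the reactant at its lowest located minimum at ωB97X-D/def2-TZVP//B3LYP-D3(BJ)/def2-SVP in the gas phase.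

That leaves the two sides of the drawn step. I begin with a 24.7 kcal/mol reaction energy in electronic energy between the separate, relaxed molecules of the two sides at B3LYP-D3(BJ)/def2-SVP in the gas phase. Next I write down a 23.6 kcal/mol reaction energy in electronic energy between the separate, relaxed molecules of the two sides at M06-2X/def2-TZVP//B3LYP-D3(BJ)/def2-SVP in the gas phase. Then I have a 26.1 kcal/mol reaction energy in electronic energy between the separate, relaxed molecules of the two sides at ωB97M-V/def2-TZVP//B3LYP-D3(BJ)/def2-SVP in the gas phase. The basis sets open with a 30.4 kcal/mol reaction energy in electronic energy between the separate, relaxed molecules of the two sides at ωB97X-D/def2-SVP//B3LYP-D3(BJ)/def2-SVP in the gas phase. They go on with a 25.0 kcal/mol reaction energy in electronic energy between the separate, relaxed molecules of the two sides at ωB97X-D/6-311+G(d,p)//B3LYP-D3(BJ)/def2-SVP in the gas phase. They close with a 24.3 kcal/mol reaction energy in electronic energy between the separate, relaxed molecules of the two sides at ωB97X-D/def2-TZVP//B3LYP-D3(BJ)/def2-SVP in the gas phase.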